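Begin with what the forecaster could see, and what it could not. It had the structures, the bonds that change, the level, the medium and the question; it had no number from the calculation. You are in the same seat now. Look at the reaction as drawn: `C[S:5]Cc1ccccc1Cl.C=C[CH2:3][Br:1]>>C=C[CH2:3][S@+:5](C)Cc1ccccc1Cl.[Br-:1]`. The step drawn here, read from left to right, is a bimolecular alkylation of a sulfide by an alkyl halide to a sulfonium salt. Partner A is `C[S:5]Cc1ccccc1Cl`, which bears S5, and partner B is `C=C[CH2:3][Br:1]`, which bears Br1 and C3.

What can you read off? Take the two partners in turn. S5 carries a methyl group and a methylene that leads to a benzene ring, and the ring has a chlorine on the carbon next to that methylene. In partner B, C3 stands between a vinyl group and Br1. Two bonds change: S5-C3 forms and C3-Br1 breaks. On the right of the arrow, S5 bears three carbons and a positive formal charge, and the bromine stands alone as bromide.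

How would somebody reason from there? Try it yourself before you read on. The forecaster pictured S5 coming in on C3 from the side opposite Br1. It expected the vinyl group beside C3 to ease the loosened bonds at that carbon by conjugation. The forecaster judged bromide a good leaving group. The forecaster reasoned that the polar continuum should ease the charge separation on the way to an ion pair. The chlorine should sit too remote from the sulfur to cost it much nucleophilicity. Sulfur should also suit C3 well, a soft nucleophile on a soft carbon. From these points the forecaster inferred a value for the barrier above the complex. The forecaster pictured C3-Br1 stretched at the transition state and S5-C3 still open, and it guessed a length for each. The forecaster judged that the two stretches would be matched, and that the transition state would be central.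

Now you open the calculation. Which pair of frontier orbitals lies closer? Partner A has the HOMO of partner A at -6.3 eV at B3LYP-D3(BJ)/ma-def2-SVP (with p functions on hydrogen), and partner B has the LUMO of partner B at -1.3 eV at B3LYP-D3(BJ)/ma-def2-SVP (with p functions on hydrogen). The gap from the HOMO of partner A to the LUMO of partner B at B3LYP-D3(BJ)/ma-def2-SVP (with p functions on hydrogen), 5.0 eV, is smaller than the gap from the HOMO of partner B to the LUMO of partner A at B3LYP-D3(BJ)/ma-def2-SVP (with p functions on hydrogen), 6.5 eV.

How high is the climb? A word on the figures that follow: energies are given in electronic energy at ωB97M-V/def2-TZVP//B3LYP-D3(BJ)/ma-def2-SVP (with p functions on hydrogen) in a conductor-like polarizable continuum model of acetonitrile, unless something else is named, and a barrier is counted from the complex of the two partners; the geometries were optimised in that medium too. For the step itself, the calculation gives an 18.2 kcal/mol barrier in electronic energy above the complex of the two partners at ωB97M-V/def2-TZVP//B3LYP-D3(BJ)/ma-def2-SVP (with p functions on hydrogen) in a conductor-like polarizable continuum model of acetonitrile. The blind forecast of 18.0 kcal/mol for the barrier in electronic energy above the complex of the two partners at ωB97M-V/def2-TZVP//B3LYP-D3(BJ)/ma-def2-SVP (with p functions on hydrogen) in a conductor-like polarizable continuum model of acetonitrile came out 0.2 kcal/mol too low, which counts as a hit. And the two ends of the path? The step comes with a reaction energy in electronic energy between the minima at the two ends of the path at ωB97M-V/def2-TZVP//B3LYP-D3(BJ)/ma-def2-SVP (with p functions on hydrogen) in a conductor-like polarizable continuum model of acetonitrile that comes to -8.3 kcal/mol.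

Now go to the geometry of the saddle point. How long has the breaking bond become? The optimised structures have C3-Br1 measuring 2.01 Å at the reactant end of the path and C3-Br1 measuring 2.64 Å at the transition state. For that bond, the forecast of 2.45 Å for C3-Br1 came out 0.19 Å too short. The forming bond comes next. Along the path you find S5-C3 measuring 1.85 Å at the product end of the path and S5-C3 measuring 2.63 Å at the transition state. The forecast of 2.40 Å for S5-C3 came out 0.23 Å too short.

Where has the charge gone by that point? You need one definition here: by bond order is meant the Wiberg bond order in the IAO basis, by charge the IAO charge, at B3LYP-D3(BJ)/ma-def2-SVP (with p functions on hydrogen). On the sulfur the calculation records S5 with a charge of 0.05 e at the reactant end of the path and S5 with a charge of 0.25 e at the transition state. The carbon under attack has C3 with a charge of -0.24 e at the reactant end of the path and C3 with a charge of -0.13 e at the transition state. The bromine shows Br1 with a charge of -0.15 e at the reactant end of the path and Br1 with a charge of -0.68 e at the transition state. Counted by partner, partner A has given up 0.28 e of charge at the transition state, and partner B has taken up 0.28 e of charge at the transition state.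

And how far have the bonds come? The saddle point has S5-C3 with a bond order of 0.30 at the transition state and C3-Br1 with a bond order of 0.36. S5-C3 has made 32% of its change in bond order, and C3-Br1 has made 62% of its change in bond order. The two forming and breaking bonds have made 47% of their change in bond order on average. The same structure carries a synchronicity of 0.68 at the transition state. On the look of the saddle point, the blind forecast that the transition state would be central holds: the saddle point is central.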